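`CS(=O)(=O)[N:2]=[N+:8]=[N-:9].CC(C)(C)OC[C:7]#[CH:1]`

What does this step make of its two molecules, and which bonds are new on the product side? N2 of the azide `CS(=O)(=O)[N:2]=[N+:8]=[N-:9]` bears the sulfur of a methanesulfonyl group and starts the chain N2, N8, N9; N8 has a formal positive charge, and N9, the open end of the chain, has a formal negative charge. In the alkyne `CC(C)(C)OC[C:7]#[CH:1]`, C1 is the terminal carbon and bears one hydrogen, while C7 bears a methylene group whose oxygen leads on to a tert-butyl group. The right-hand side is one molecule, `CC(C)(C)OC[c:7]1[n:9][n:8][n:2](S(C)(=O)=O)[cH:1]1`. As drawn, from left to right, this step is a 1,3-dipolar cycloaddition of an azide to an alkyne.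

Two bonds are new on the product side. N2-C1 forms between the nitrogen that bears the sulfonyl group and the terminal alkyne carbon. N9-C7 forms between the open end of the azide chain and the carbon that bears the methylene group. The two new bonds close a five-membered ring of three nitrogens and two carbons. No pair of atoms bonded on the left is parted on the right: the triple bond C1-C7 and the azide bond N8-N9 both stand in the product as ring bonds. In the product, N2 has the sulfur, N8 and C1 as neighbours; N9 has N8 and C7; C1 has N2, C7 and its hydrogen; C7 has C1, N9 and the methylene carbon. The product as drawn carries no formal charges.

The energies are electronic, in the gas phase; the geometries come from B3LYP-D3(BJ)/def2-SVP and stay the same at both levels; a reaction energy is the difference between the separate, relaxed molecules of the two sides. From B3LYP/def2-SVP to B3LYP-D3(BJ)/def2-SVP this step's reaction energy goes from -63.7 kcal/mol to -70.4 kcal/mol; that is a shift of -6.7 kcal/mol. Within the class, over 427 counted steps, the shift has its median at -6.7 kcal/mol; -8.2 kcal/mol to -5.3 kcal/mol holds eight of ten; this step, one of those counted, lies inside that span. As to a further step of the class, take 6.7 kcal/mol off its reaction energy at B3LYP/def2-SVP to estimate the one at B3LYP-D3(BJ)/def2-SVP, give or take 1.5 kcal/mol, as far as that span reaches from the median; the margin is on the shift between the two levels alone, not on how accurate either level is. On this step -63.7 kcal/mol less 6.7 kcal/mol gives -70.4 kcal/mol, which is the value computed at B3LYP-D3(BJ)/def2-SVP to the tenth.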